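`[Ni:1]([CH2:2][CH2:5]c1cc(c(s1)Cl)-c1csc(-c2cnccc2)n1)(<-[C:4]1N(C(C)=C(C)N1C)C)[Br:3]`

My organic partner is a substituted ethyl chain, C2-C5, bound to Ni1 through C2. C5 carries H5 and a thiophene ring. I follow that ring outward. The carbon on C5 sits next to the sulfur, and the sulfur's other neighbour bears a chlorine. The carbon beside the chlorine carries a thiazole, joined through the thiazole carbon next to its nitrogen. The thiazole carbon between its sulfur and nitrogen carries a pyridine ring. Here is the step: `[Ni:1]([CH2:2][CH2:5]c1cc(c(s1)Cl)-c1csc(-c2cnccc2)n1)(<-[C:4]1N(C(C)=C(C)N1C)C)[Br:3]>>[NiH:1]<-1(<-[CH2:2]=[CH:5]1c1cc(c(Cl)s1)-c1nc(sc1)-c1cnccc1)([Br:3])<-[C:4]1N(C(C)=C(N1C)C)C`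

An arrow in the drawing shows a ligand atom that lends electrons to the metal, and neighbouring carbons with arrows are held side-on as one unit. The drawing shows a beta-hydride elimination at nickel. What sits on the metal? At the start Ni1 bears a tetramethyl imidazolylidene carbene and bromide. Behind both energies and geometries stands the neural network potential OrbMol v2. Which atoms move? As the drawing has it, Ni1-H5 forms while C5-H5 breaks; C5 joins Ni1 as part of the bound alkene. The thiophene stays on C5 from start to end, and the far rings stay as they are.

Now I list what the drawing leaves open. Does anything already touch the metal? Though it is not drawn, at the start H5 and C5 are already held by Ni1, an agostic contact. Where do the groups stand around Ni1? At the start C2 stands across Ni1 from C4, at the end the former H5 from Br3, and no rearranged form was computed. Which spin state do I take? All three points were computed with paired spins, as a singlet. Only this step of the cycle was computed.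

I turn to the shape. I begin with the travelling hydrogen. In the starting form Ni1-H5 is 1.62 Å, at the top of the barrier 1.45 Å, in the final form 1.44 Å. In the starting form C5-H5 measures 1.22 Å, and Ni1-C5 is 2.12 Å in the starting form. What is the C5-H5 length at the transition state? The saddle-point length of C5-H5 is left out, as the method fixes it less well. What happens inside the chain? C2-C5 is 1.48 Å in the starting form, 1.40 Å at the top of the barrier and 1.36 Å in the final form. What happens to the hold on C2? In the starting form Ni1-C2 is 1.88 Å, at the top of the barrier 1.99 Å. What do the bystanders on the metal do? Ni1-C4 goes from 1.95 Å in the starting form to 1.91 Å at the top of the barrier and to 1.86 Å in the final form. In the starting form Ni1-Br3 is 2.30 Å, at the top of the barrier 2.36 Å, in the final form 2.39 Å.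

I am ready for the energies. OrbMol v2 imitates ωB97M-V/def2-TZVPD; a small network taught at this level on similar steps corrected its electronic energies. Zero-point energy is missing from the electronic energies, and a hydrogen moves in this step. Barriers count from the starting form, in gas-phase electronic energy. What does the step cost? I find a climb of 2.5 kcal/mol to the saddle point. A single starting conformer lies behind the barrier. Where does the end lie against the start? The end minus the start comes to -0.2 kcal/mol, and the two count as level. One barrier of the step, forward or back, lies near the error of the method.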